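At the reactant end of the path, before any bond has started to change, the two partners are `CC(C)/[CH:6]=[S+:4]/[O-:8]` and `CCO[C:2](C)=[CH2:5]`; the structure drawn at the product end is `CCO[C@:2]1(C)[C@H:6](C(C)C)[S:4][O:8][CH2:5]1`. As drawn, from left to right, this step is a 1,3-dipolar cycloaddition of a sulfine (a thiocarbonyl oxide) to an alkene.

The sulfine contributes a chain of three reacting atoms: C6, S4 and O8. C6 carries one hydrogen and an isopropyl group and is double-bonded to S4. S4 bears a formal positive charge and is singly bonded to O8, which bears a formal negative charge. The alkene contributes two reacting atoms. C2 is the substituted end of its double bond and carries a methyl group and an ethoxy group, attached through the ethoxy oxygen. C5 is the methylene end, with two hydrogens and no other substituent.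

The labels fix the pairing of these ends: the carbon terminus of the sulfine chain meets the substituted alkene carbon, and the oxygen terminus meets the methylene end. Two bonds form, C6-C2 and O8-C5. C6-S4 drops to a single bond, and C2-C5 drops to a single bond. Every pair of atoms joined in the partners stays joined in the product, S4 and O8 included, and the product as drawn carries no formal charges.

The product holds a five-membered ring, which runs C2, C6, S4, O8, C5 and back to C2, with sulfur and oxygen as ring neighbours. In that ring C2 carries the ethoxy and methyl groups and has no hydrogen. C6 keeps its hydrogen and its isopropyl group, and C5 remains a methylene unit, now lying between C2 and O8. S4 has C6 and O8 as its only substituents. The product is drawn with a defined configuration at both C2 and C6.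

At the saddle point the reacting atoms form a ring of five atoms, and the transition state is exo. Endo and exo go by the alkene's methyl group here, and not by its ether group. The drawn structures show connectivity and formal charges at the two ends; they show nothing of the path between them. Where on that path does the saddle point lie?

Energies are electronic, at B3LYP-D3(BJ)/def2-SVP in the gas phase, counted from the complex of the two partners; how far a bond has come means the share made of its change in Wiberg bond order between the path's two ends. The step has a barrier of 23.9 kcal/mol and a reaction energy of -26.0 kcal/mol. The saddle point in numbers: C6-C2 2.23 Å (bond order 0.38) and O8-C5 2.07 Å (bond order 0.38). There the two forming bonds have come 39% of their way on the mean; in its class, 299 steps computed alike, the median is 37% and eight of ten lie between 33% and 39%: this step lies at the upper edge of that span, within a point of its end. Halved at the median of their reaction energies, -30.6 kcal/mol, these steps show a median of 36% at the saddle points of the more downhill half and of 38% in the other half: in this class the bonds have come less far at the saddle points of the more downhill steps; this step is of the less downhill half. Its class beside two others computed alike, in the order of their median reaction energies; each gives that median and the median of how far the bonds have come at the saddle points: 165 steps of the kind a Curtius rearrangement: -47.7 kcal/mol, 35%; this step's own class, 299 steps: -30.6 kcal/mol, 37%; 408 steps of the kind a cheletropic loss of sulfur dioxide from a 3-sulfolene to a diene: +1.1 kcal/mol, 54%. On a next step of this step's class allow for 4 points to either side of the class's median: eight of ten or more of its steps lie within that; less far the more downhill that next step is. Oxidised sulfur needs a larger basis than def2-SVP. With the geometries unchanged, a better level, ωB97M-V/def2-TZVP, gives this step a barrier of 33.5 kcal/mol and a reaction energy of -19.2 kcal/mol. At ωB97M-V/def2-TZVP the median reaction energy for this step's class would be about -27 kcal/mol in place of -30.6 kcal/mol. At ωB97M-V/def2-TZVP the median reaction energy for the Curtius rearrangement would be about -56 kcal/mol in place of -47.7 kcal/mol. At ωB97M-V/def2-TZVP the median reaction energy for the cheletropic loss of sulfur dioxide from a 3-sulfolene to a diene would be about +14 kcal/mol in place of +1.1 kcal/mol.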